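`C[C:7](C)=[CH2:6].[O:8]=[NH+:2][O-:5]`

Start with the ring, since that is where everything happens. At the saddle point the reacting atoms form a ring of five: C6, C7, O5, N2 and O8. Where do they come from? The alkene `C[C:7](C)=[CH2:6]` brings C6, a methylene end, and C7, the carbon that bears the two methyl groups. Its partner `[O:8]=[NH+:2][O-:5]` brings N2 with an oxygen on either side, O8 drawn with a double bond to nitrogen and O5 drawn with a negative charge, while N2 itself is drawn positive.

Which bonds must change? C6-O8 forms and C7-O5 forms. Inside the alkene, C7-C6 drops to a single bond, and in the partner N2-O8 drops to a single bond as well. What you get is `C[C:7]1(C)[O:5][NH:2][O:8][CH2:6]1`, with no formal charge left on any atom.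

You now have the step. The structures of the saddle point and of the minima beside it were optimised at B3LYP-D3(BJ)/def2-SVP, and every other level is a single point on those structures. So here are the questions for today. How high is the barrier at the level of the geometries? What do the other levels give for it? And how many kilocalories lie between them?

One convention before any number: energies are given in electronic energy at B3LYP-D3(BJ)/def2-SVP in the gas phase, unless something else is named, and a barrier is counted from the separated molecules.

Let us go through the levels as their names suggest. The calculation gives the following: keeping the structures of the saddle point and of the minima on both sides as B3LYP-D3(BJ)/def2-SVP gave them, the barrier in electronic energy above the separated molecules in the gas phase is 23.1 kcal/mol at B3LYP-D3(BJ)/def2-SVP, 28.0 kcal/mol at B3LYP/def2-SVP, 28.8 kcal/mol at M06-2X/def2-TZVP and 28.9 kcal/mol at ωB97M-V/def2-TZVP.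

What does the dispersion term contribute? Here the calculation finds that at B3LYP-D3(BJ)/def2-SVP, in electronic energy, the D3(BJ) dispersion term lowers the barrier, counted from the separated molecules, by 4.9 kcal/mol.

Now the two levels with another basis set, each held against the level of the geometries. What is the shift for M06-2X? According to the calculation, set against B3LYP-D3(BJ)/def2-SVP, M06-2X/def2-TZVP//B3LYP-D3(BJ)/def2-SVP raises the barrier, counted from the separated molecules, by 5.7 kcal/mol, both in electronic energy in the gas phase. And for the remaining level? There, set against B3LYP-D3(BJ)/def2-SVP, ωB97M-V/def2-TZVP//B3LYP-D3(BJ)/def2-SVP raises the barrier, counted from the separated molecules, by 5.8 kcal/mol, both in electronic energy in the gas phase.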